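`C[C:2](C)=[C:5]=O.CC(=O)[C:6]#[CH:7]`

Two methyl groups sit on C2 of the ketene `C[C:2](C)=[C:5]=O`, and its neighbour C5 bears a doubly bonded oxygen and nothing else. In the alkyne `CC(=O)[C:6]#[CH:7]`, an acetyl group sits on C6 and a hydrogen on C7, the open end of the triple bond. The reaction as drawn is `C[C:2](C)=[C:5]=O.CC(=O)[C:6]#[CH:7]>>CC(=O)[C:6]1=[CH:7][C:5](=O)[C:2]1(C)C`. As drawn, from left to right, this step is a [2+2] cycloaddition of a ketene with an alkyne to a cyclobutenone.

Of the two adjacent double bonds in the ketene, the one between C2 and C5 is the one that changes; the carbon-oxygen double bond at C5 stands unaltered on both sides of the arrow. The alkyne contributes its triple bond between C6 and C7. The acetyl group keeps its place on C6, the hydrogen keeps its place on C7, and the two methyl groups stay on C2. Two new bonds join the partners, one at each end of the reacting bonds. C2-C6 forms between the carbon with the two methyl groups and the carbon with the acetyl group. C5-C7 forms between the carbonyl carbon of the ketene and the carbon with the hydrogen. In the same step, C2-C5 drops to a single bond and C7-C6 drops to a double bond. No bond is drawn as breaking outright, and every atom of the two reactants is found in the one product.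

What is new in the product is a four-membered carbon ring with a ketone at C5 and a double bond between C6 and C7, the acetyl group now standing on a ring alkene carbon next to C2.

The geometries come from B3LYP-D3(BJ)/def2-SVP; the barriers, electronic energies in the gas phase, count from the separated molecules. Between B3LYP-D3(BJ)/def2-SVP and B3LYP-D3(BJ)/def2-TZVP this step's barrier moves by +3.1 kcal/mol: from 17.0 kcal/mol to 20.1 kcal/mol. The class's own record, 70 steps computed alike: a median move of +2.9 kcal/mol, eight of ten from +2.0 kcal/mol to +3.8 kcal/mol: this step lies inside that span. The barrier at B3LYP-D3(BJ)/def2-SVP with the class's median added came within 0.9 kcal/mol of the barrier at B3LYP-D3(BJ)/def2-TZVP in eight of ten or more of these steps: allow for as much on a next step of the class. On this step itself 17.0 kcal/mol with the median added gives 19.9 kcal/mol, 0.2 kcal/mol from the 20.1 kcal/mol at B3LYP-D3(BJ)/def2-TZVP: within that allowance; without the median added the miss is 3.1 kcal/mol; this step is itself among the 70 steps counted.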